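Let us start with the bonds in `C[C:6](C(=[OH+])[C:8](F)=[CH2:9])=[CH2:4]>>C[C+:6]1C(O)=[C:8](F)[CH2:9][CH2:4]1`: C4-C9 forms, between the two methylene ends, and nothing drawn breaks. C4-C6 drops to a single bond. C8-C9 drops to a single bond as well, and so does the protonated C=O, while the bond from the carbonyl carbon to C8 rises to a double bond. Reading the right-hand side, we find a five-membered ring. The positive charge drawn on oxygen on the left stands on C6 on the right, where the methyl group remains, and the fluorine stays on C8.

As drawn, from left to right, this step is a Nazarov cyclisation.

So what do we mean when we say "the barrier" of this step? How high is the climb from the left-hand minimum to the saddle point? How far does that number move when the structures stay put and the level changes? And where does the step end?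

Before we write any energy on the board, we fix the convention: the level is ωB97M-V/def2-TZVP//B3LYP-D3(BJ)/def2-SVP in the gas phase and the energies are given in electronic energy, unless something else is named; a barrier is counted from the minimum at the reactant end of the path. For the closure of C4-C9, the calculation finds a barrier of 14.8 kcal/mol in electronic energy above the minimum at the reactant end of the path at ωB97M-V/def2-TZVP//B3LYP-D3(BJ)/def2-SVP in the gas phase.

Now we hold the structures still and change the level alone. With the saddle point and the minima on both sides kept as optimised at B3LYP-D3(BJ)/def2-SVP, the barrier in electronic energy above the minimum at the reactant end of the path in the gas phase comes to 14.4 kcal/mol at B3LYP-D3(BJ)/def2-SVP, 15.1 kcal/mol at B3LYP/6-31G(d), 14.5 kcal/mol at B3LYP-D3(BJ)/6-31G(d) and 14.8 kcal/mol at ωB97M-V/def2-TZVP.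

Two of these values can each be set against the level of the geometries. Going from B3LYP-D3(BJ)/def2-SVP to B3LYP/6-31G(d)//B3LYP-D3(BJ)/def2-SVP, in electronic energy in the gas phase, moves the barrier, counted from the minimum at the reactant end of the path, by 0.7 kcal/mol, which counts as about the same. For the second of the pair, going from B3LYP-D3(BJ)/def2-SVP to B3LYP-D3(BJ)/6-31G(d)//B3LYP-D3(BJ)/def2-SVP, in electronic energy in the gas phase, moves the barrier, counted from the minimum at the reactant end of the path, by 0.1 kcal/mol, which counts as about the same.

That leaves the far end of the path, the ring with its charge on C6.

The step has a -20.2 kcal/mol reaction energy in electronic energy between the minima at the two ends of the path at B3LYP-D3(BJ)/def2-SVP in the gas phase.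

It also has a -22.2 kcal/mol reaction energy in electronic energy between the minima at the two ends of the path at ωB97M-V/def2-TZVP//B3LYP-D3(BJ)/def2-SVP in the gas phase.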